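`F[C@H:7]([CH:6]=[CH2:1])[C@H:5](c1ccccc1)[CH:2]=[CH2:4]`

A: Start with what sits on the reacting atoms. C7 carries a fluorine and a vinyl arm, C6 double-bonded to C1. C5 carries a phenyl ring and a second vinyl arm, C2 double-bonded to C4. C7 and C5 are bonded to each other.

B: Write out the step.

A: As drawn, it runs `F[C@H:7]([CH:6]=[CH2:1])[C@H:5](c1ccccc1)[CH:2]=[CH2:4]>>F/[CH:7]=[CH:6]/[CH2:1][CH2:4]/[CH:2]=[CH:5]/c1ccccc1`. As drawn, from left to right, this step is a Cope rearrangement.

B: Which bonds must change?

A: C1-C4 forms and C7-C5 breaks. C6-C7 rises to a double bond and C5-C2 rises to a double bond. C1-C6 drops to a single bond and C2-C4 drops to a single bond. The fluorine ends up on C7, now a doubly bonded carbon, and the phenyl ring on C5, doubly bonded as well.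

B: What would one expect from the structures alone?

A: The forecaster reasoned that the phenyl ring on C5 should stabilise the partial-bond character developing there as C7-C5 lengthens. The forecaster expected the new conjugation of that ring with C5-C2 to pull the reaction downhill. It thought the fluorine on C7 would do little to the barrier either way. The forecaster concluded that the barrier should come out somewhat below that of the unsubstituted parent.

B: And the timing?

A: The forecaster argued that C7-C5 would stretch noticeably while C1-C4 would stay long, so the breaking bond should change earlier. It reasoned that a product more stable than the reactant would place the transition state before the midpoint, so it should be early. A single concerted event with no intermediate or shoulder should make the path run in one stage.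

B: Then let us follow the path. What conventions apply?

A: Here the level is B3LYP-D3(BJ)/def2-SVP in the gas phase, energies are told in electronic energy and a barrier is measured from the minimum at the reactant end of the path, save where something else is named. Bond orders are Wiberg bond orders in the IAO basis and charges are IAO charges.

B: What do C1-C4 and C7-C5 look like near the start of the stretch?

A: 4% of the way along the stretch of the path in which the bonds change, the electronic energy at B3LYP-D3(BJ)/def2-SVP in the gas phase lies 10.2 kcal/mol above the minimum at the reactant end of the path; C1-C4 measures 2.65 Å (bond order 0.05), C7-C5 measures 1.63 Å (0.88).

B: Where does the transition state lie?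

A: 49% of the stretch of the path in which the bonds change lies before the transition state.

B: How high is it?

A: The calculation arrives at a barrier of 36.3 kcal/mol at ωB97M-V/def2-TZVP//B3LYP-D3(BJ)/def2-SVP in the gas phase, in electronic energy, above the minimum at the reactant end of the path. Beside it stands a barrier of 27.2 kcal/mol at B3LYP-D3(BJ)/def2-SVP in the gas phase, in electronic energy, above the minimum at the reactant end of the path. The blind forecast of 28.0 kcal/mol for the barrier in electronic energy above the minimum at the reactant end of the path at B3LYP-D3(BJ)/def2-SVP in the gas phase came out 0.8 kcal/mol too high, which counts as a hit.

B: What of its position?

A: The blind forecast that the transition state would be early does not hold: at the transition state the two forming and breaking bonds stand, on average, at 46% of their change in bond order; under 40% counts as early and over 60% as late, so it is central; the per cent of the stretch measures something else, the place on the way. On the timing of the two bonds, the blind forecast that C7-C5 would change before C1-C4 along the path stays open: the calculation does not settle it.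

B: And the number of stages?

A: The forecast that the path would run in one stage holds: along the path the bonds change in one stage.

B: Where do C1-C4 and C7-C5 stand near the close of the stretch?

A: 99% of the way along the stretch of the path in which the bonds change, the electronic energy at B3LYP-D3(BJ)/def2-SVP in the gas phase lies 4.4 kcal/mol above the minimum at the reactant end of the path; C1-C4 measures 1.62 Å (bond order 0.93), C7-C5 measures 2.53 Å (0.05). The point at 99% of that stretch is not the path's end: its energy stands 10.7 kcal/mol above the minimum at the product end of the path. For the step the calculation gives a reaction energy of -6.3 kcal/mol at B3LYP-D3(BJ)/def2-SVP in the gas phase, in electronic energy, between the minima at the two ends of the path.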